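`C[S@@:1]([CH2:5][CH3:9])=[N:6]S(=O)(=O)c1cccc(F)c1`

Sulfur S1 carries a methyl group, an ethyl group and a double bond to nitrogen N6. The ethyl group is attached through C5, a methylene carbon, and ends in C9, a methyl carbon that holds H9 among its three hydrogens. N6 bears a sulfonyl group, whose sulfur holds two oxygens and a benzene ring with fluorine meta to the point of attachment.

The step as drawn is `C[S@@:1]([CH2:5][CH3:9])=[N:6]S(=O)(=O)c1cccc(F)c1>>[CH2:9]=[CH2:5].C[S:1][NH:6]S(=O)(=O)c1cccc(F)c1`.

The step drawn here, read from left to right, is a syn elimination of a sulfilimine over five centres, the nitrogen taking the beta hydrogen, giving an alkene and a sulfenamide.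

What are the molecules on each side? On the left stands one molecule, `[CH3:9][CH2:5][S@:1](C)=[N:6]S(=O)(=O)c1cccc(F)c1`, and S1 is a stereocentre as drawn. On the right stand two: ethene, `[CH2:9]=[CH2:5]`, made of C5 and C9, and `C[S:1][NH:6]S(=O)(=O)c1cccc(F)c1`, in which S1 holds the methyl group and a single bond to N6, while N6 holds the former H9 and the sulfonyl group. The sulfur of this second product is drawn with two neighbours and is no stereocentre.

Which bonds are new, and which are gone? H9-N6 is the new bond. H9-C9 breaks, and C5-S1 breaks. C9-C5 rises to a double bond. The sulfur-nitrogen bond is drawn double on the left and single on the right.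

What sits on the two carbons? Beyond S1 and each other, C5 and C9 carry only hydrogen.

Each reaction energy is taken between the separate, relaxed molecules of the two sides; only the level of the energy changes: the geometries are those of B3LYP-D3(BJ)/def2-SVP; the energies are electronic, in the gas phase.

From B3LYP-D3(BJ)/def2-SVP to B3LYP-D3(BJ)/def2-TZVP this step's reaction energy goes from 1.0 kcal/mol to 6.1 kcal/mol, a shift of +5.1 kcal/mol.

Over 39 counted steps of this class, the shift has its median at +3.2 kcal/mol; +2.1 kcal/mol to +4.9 kcal/mol holds eight of ten; this step is among those counted and lies over that span.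

With a further step of this class in hand, the class's rule gives its reaction energy at B3LYP-D3(BJ)/def2-TZVP as the one at B3LYP-D3(BJ)/def2-SVP plus 3.2 kcal/mol, allowing 1.7 kcal/mol (how far the span above reaches from its median); such a margin covers the move from one level to the other and says nothing of the error left at the second.

On this step: 1.0 kcal/mol plus 3.2 kcal/mol gives 4.2 kcal/mol; the value computed at B3LYP-D3(BJ)/def2-TZVP is 6.1 kcal/mol; the difference, 1.9 kcal/mol, is outside the margin.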